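`C[N+:2](=[CH2:4])[N-:1]C(=O)C(F)(F)F.CN(C)[CH:8]=[CH2:9]`

The bonds that have to be made are C4-C8 and N1-C9, between the two molecules of `C[N+:2](=[CH2:4])[N-:1]C(=O)C(F)(F)F.CN(C)[CH:8]=[CH2:9]>>CN(C)[C@H:8]1[CH2:4][N:2](C)[N:1](C(=O)C(F)(F)F)[CH2:9]1`. As drawn, from left to right, this step is a 1,3-dipolar cycloaddition of an azomethine imine to an alkene. The azomethine imine is a chain of three atoms, C4, N2 and N1. C4 is a methylene end, joined by a double bond to N2, which carries a methyl group and a formal positive charge. N1 is joined to N2 by a single bond, carries a formal negative charge and bears the trifluoroacetyl group through its carbonyl carbon. In the alkene, C8 carries one hydrogen and the dimethylamino group, and C9 is a methylene end with two hydrogens. The new bonds pair the atoms crosswise: the methylene end C4 bonds to the substituted carbon C8, and the negatively charged N1 bonds to the methylene end C9. The two double bonds that take part, C4-N2 and C8-C9, each drop to a single bond. The product holds a new five-membered ring, made up of N1, N2, C4, C8 and C9, in which no atom carries a formal charge and C8 is drawn as a stereocentre. N1 now has single bonds to N2, C9 and the trifluoroacetyl group, and N2 has single bonds to N1, C4 and the methyl group. The transition state of this step has the exo shape, with the dimethylamino group as the reference group. The class here is one where two molecules meet at the saddle point; the barriers stand above the separated molecules, and B3LYP-D3(BJ)/def2-SVP supplied energies, geometries and harmonic frequencies, for ideal gases at 298.15 K, 1 atm each. From electronic to Gibbs free energy a barrier adds three changes: zero-point energy, thermal enthalpy, and entropy times minus the temperature. This step's barrier: 11.6 kcal/mol in electronic energy, 26.7 kcal/mol in free energy; the correction is +15.1 kcal/mol. At the saddle point the two partners travel and tumble as one body; the free motion that is lost shows in the entropy term, +14.5 kcal/mol by itself. In the 339 steps counted for this class the median correction is +15.1 kcal/mol, four in five from +14.2 kcal/mol to +16.0 kcal/mol; this step's correction lies inside that range. Adding 15.1 kcal/mol to the electronic barrier of each of these steps gave the one in free energy to within 0.9 kcal/mol in at least four cases in five: the margin to keep. On this step the rule predicts 26.7 kcal/mol, the calculation finds 26.7 kcal/mol, 0.0 kcal/mol away, inside the margin.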